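`C[c:7]1[n:4][n:1][n:9](-c2ccc(-c3ccoc3)cc2)[n:2]1`

Which groups sit on the reacting atoms? C7 carries a methyl group, and N9 carries a phenyl ring with a furyl group at its para position. Both atoms belong to a five-membered ring of one carbon and four nitrogens. The step is drawn as `C[c:7]1[n:4][n:1][n:9](-c2ccc(-c3ccoc3)cc2)[n:2]1>>C[C:7]#[N+:2][N-:9]c1ccc(-c2ccoc2)cc1.[N:4]#[N:1]`.

The step drawn here, read from left to right, is a loss of dinitrogen from a 2,5-disubstituted tetrazole to a nitrile imine.

What has to change? C7-N4 and N9-N1 break in the same step. N4 and N1 leave as dinitrogen, while C7, N2 and N9 stay behind as a chain with the methyl group at one end and the aryl group at the other. In the drawn product, N2 carries a formal positive charge and N9 a formal negative charge.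

How high should the climb be? The forecaster reasoned that the methyl group on C7 and the conjugation from N9 into the benzene ring and on to the furyl group would ease the path. The forecaster judged that two strong ring bonds would have to stretch in the transition state, and that the ring's stabilisation would be lost before dinitrogen repaid it. The forecaster concluded that these costs would outweigh the help. For the far end of the path, the forecaster expected dinitrogen to be very stable and the other product to be a high-energy species. Electronic energy alone should then leave the products above the reactant, with the conjugation limiting the climb.

So how high is the saddle point? What follows is electronic energy at ωB97M-V/def2-TZVP on geometries from B3LYP-D3(BJ)/def2-SVP in the gas phase wherever nothing else is named, with each barrier counted from the minimum at the reactant end of the path. The calculation places it at a 46.9 kcal/mol barrier in electronic energy above the minimum at the reactant end of the path at ωB97M-V/def2-TZVP//B3LYP-D3(BJ)/def2-SVP in the gas phase. The blind forecast of 40.0 kcal/mol for the barrier in electronic energy above the minimum at the reactant end of the path at ωB97M-V/def2-TZVP//B3LYP-D3(BJ)/def2-SVP in the gas phase came out 6.9 kcal/mol too low.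

What do the other kinds of energy make of that climb? Zero-point energy is the vibrational energy that a molecule keeps even at absolute zero. Including it gives a 43.3 kcal/mol barrier in electronic energy with zero-point energy above the minimum at the reactant end of the path at ωB97M-V/def2-TZVP//B3LYP-D3(BJ)/def2-SVP in the gas phase. Enthalpy comes to a 43.9 kcal/mol barrier in enthalpy above the minimum at the reactant end of the path at ωB97M-V/def2-TZVP//B3LYP-D3(BJ)/def2-SVP in the gas phase. Free energy stands at a 42.8 kcal/mol barrier in free energy (harmonic, 1 atm) above the minimum at the reactant end of the path at ωB97M-V/def2-TZVP//B3LYP-D3(BJ)/def2-SVP in the gas phase. A different treatment of the low modes gives a 42.7 kcal/mol barrier in free energy (low modes after Grimme, 1 atm) above the minimum at the reactant end of the path at ωB97M-V/def2-TZVP//B3LYP-D3(BJ)/def2-SVP in the gas phase. A different standard state gives a 42.8 kcal/mol barrier in free energy (harmonic, 1 M) above the minimum at the reactant end of the path at ωB97M-V/def2-TZVP//B3LYP-D3(BJ)/def2-SVP in the gas phase. With both changes, the figure is a 42.7 kcal/mol barrier in free energy (low modes after Grimme, 1 M) above the minimum at the reactant end of the path at ωB97M-V/def2-TZVP//B3LYP-D3(BJ)/def2-SVP in the gas phase.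

What does the choice of method do on fixed structures? Keeping the structures of the saddle point and of the minima on both sides as B3LYP-D3(BJ)/def2-SVP gave them, the barrier in electronic energy above the minimum at the reactant end of the path in the gas phase is 39.1 kcal/mol at B3LYP-D3(BJ)/def2-SVP, 38.4 kcal/mol at B3LYP/6-31G(d), 46.4 kcal/mol at ωB97X-D/6-311+G(d,p), 47.0 kcal/mol at ωB97X-D/def2-TZVP and 46.9 kcal/mol at ωB97M-V/def2-TZVP. Taking the alternatives in turn, set against B3LYP-D3(BJ)/def2-SVP, B3LYP/6-31G(d)//B3LYP-D3(BJ)/def2-SVP moves the barrier, counted from the minimum at the reactant end of the path, by 0.7 kcal/mol, which counts as about the same, both in electronic energy in the gas phase. Next, set against B3LYP-D3(BJ)/def2-SVP, ωB97X-D/6-311+G(d,p)//B3LYP-D3(BJ)/def2-SVP raises the barrier, counted from the minimum at the reactant end of the path, by 7.3 kcal/mol, both in electronic energy in the gas phase. Then, set against B3LYP-D3(BJ)/def2-SVP, ωB97X-D/def2-TZVP//B3LYP-D3(BJ)/def2-SVP raises the barrier, counted from the minimum at the reactant end of the path, by 7.9 kcal/mol, both in electronic energy in the gas phase.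

What does a surrounding continuum do? Going from the gas phase to a conductor-like polarizable continuum model of toluene at B3LYP-D3(BJ)/def2-SVP, in electronic energy, moves the barrier, counted from the minimum at the reactant end of the path, by 0.6 kcal/mol, which counts as about the same. With the other model of that solvent, going from the gas phase to the SMD (solvation model based on density) continuum model of toluene at B3LYP-D3(BJ)/def2-SVP, in electronic energy, raises the barrier, counted from the minimum at the reactant end of the path, by 1.3 kcal/mol. Turning to the second solvent, going from the gas phase to a conductor-like polarizable continuum model of acetonitrile at B3LYP-D3(BJ)/def2-SVP, in electronic energy, moves the barrier, counted from the minimum at the reactant end of the path, by 0.9 kcal/mol, which counts as about the same. With its other model, going from the gas phase to the SMD (solvation model based on density) continuum model of acetonitrile at B3LYP-D3(BJ)/def2-SVP, in electronic energy, raises the barrier, counted from the minimum at the reactant end of the path, by 1.6 kcal/mol.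

Where does the step lead? The path closes on a reaction energy of 18.5 kcal/mol in electronic energy between the minima at the two ends of the path at B3LYP-D3(BJ)/def2-SVP in the gas phase. The calculation also gives a reaction energy of 20.5 kcal/mol in electronic energy between the minima at the two ends of the path at ωB97M-V/def2-TZVP//B3LYP-D3(BJ)/def2-SVP in the gas phase. The blind forecast of 18.0 kcal/mol for the reaction energy in electronic energy between the minima at the two ends of the path at ωB97M-V/def2-TZVP//B3LYP-D3(BJ)/def2-SVP in the gas phase came out 2.5 kcal/mol too low.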